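Notes to self. Bonds to make and break: in `COc1ccc([C:2](=O)[O:6]/[CH:1]=[N:9]/C)cc1>>COc1ccc([C:2](=O)[N:9](C)[CH:1]=[O:6])cc1`, N9-C2 has to form and O6-C2 has to break. As drawn, from left to right, this step is a Mumm rearrangement.

The left side is one neutral molecule. C2 is the carbonyl carbon of a para-methoxybenzoyl group, and a single bond ties it to O6. O6 is singly bonded to C1 as well. C1 carries one hydrogen and is double-bonded to N9, and N9 carries a methyl group. The reacting atoms make up a chain of four, C2, O6, C1 and N9, with the carbonyl carbon at one end and the nitrogen at the other.

The right side is again one neutral molecule, an imide. N9 now holds three carbons: C2, C1 and its methyl carbon. O6 has lost its link to C2 and is the oxygen of a formyl group at C1. In the drawing, C1-O6 rises to a double bond and C1-N9 drops to a single bond. No atom leaves and none arrives, and neither side has a formal charge. At C2 the other groups are the carbonyl oxygen and the aryl ring, whose methoxy group stands para to the ring carbon bearing C2.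

The two reaction energies told here are taken between the reactant and the product, each at its lowest located minimum, as the product side's energy less the reactant side's; the class is one in which one molecule becomes another; a single level serves throughout, B3LYP-D3(BJ)/def2-SVP in the gas phase, for geometries and harmonic frequencies too. A correction of +0.9 kcal/mol leads from this step's reaction energy of -19.4 kcal/mol in electronic energy to -18.5 kcal/mol with zero-point energy. Every vibration keeps some energy even at absolute zero, its zero-point energy; no molecule is gained or lost here, so the correction reflects stiffer or softer vibrations, not more or fewer of them. Over all 14,077 computed steps in which one molecule becomes another, whatever their class, none larger than 26 non-hydrogen atoms, the corrections have their median at 0.0 kcal/mol; -0.9 kcal/mol to +1.8 kcal/mol holds four in five; so a step of no known class is estimated by its electronic reaction energy unchanged, with 1.8 kcal/mol as the margin. Narrowed to this class (147 counted steps) the median correction is +0.9 kcal/mol and four in five fall between +0.4 kcal/mol and +1.1 kcal/mol; this step lies inside that range. Knowing the class sharpens the estimate: add 0.9 kcal/mol to the electronic reaction energy of a further step to reach the one with zero-point energy, margin 0.5 kcal/mol, as far as that range reaches from the median; the two margins come from how far the corrections scatter; the error of the level itself is in neither. On this step the coarser rule adds nothing: -19.4 kcal/mol against -18.5 kcal/mol computed, 0.9 kcal/mol apart, inside the coarser rule's margin of 1.8 kcal/mol. The class's rule on this step: -19.4 kcal/mol plus 0.9 kcal/mol gives -18.5 kcal/mol, which is the computed value to the tenth; the nearer estimate is the class's.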